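Notes to self on one forecast. The forecaster could see the structures, the bonds that change, the level, the medium and what was asked, and it saw no number of the calculation. The step as drawn: `[C@@H]1([C@@H]2C[N:5](CC[C@]2(OC(=C1C#N)N)OC)C)c1ccc(OC)cc1.[CH3:3][Br:6]>>[C@@H]12[C@@H](C(C#N)=C(N)O[C@]2(OC)CC[N+:5](C1)([CH3:3])C)c1ccc(cc1)OC.[Br-:6]`. The drawing shows an SN2 attack on an alkyl halide by a tertiary amine. The ring nitrogen N5 bears a methyl group, and C3 is the carbon of the bromomethane. N5-C3 forms and C3-Br6 breaks. Two neutral reactants stand on the left; a cation and bromide stand on the right.

The forecaster reasoned that N5 should attack C3 from the backside and expel bromide. It thought the ring nitrogen would be a good donor, and it judged that the small methyl group should leave the lone pair open to approach. The forecaster assumed that the nearby oxygens would withdraw electron density only weakly. The forecaster expected bromide to be a good leaving group. It reasoned that the large substrate should attract the bromomethane and stabilise the saddle point, and that this would lower the barrier further when counted from separated molecules. It argued that two neutral molecules giving a cation and an anion would pay a penalty for separating charge, and it expected this penalty to push the barrier back up. For the geometry the forecaster pictured a late saddle point. It expected C3-Br6 to be stretched well beyond its normal length. It expected N5-C3 to be advanced but clearly longer than a finished bond.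

Now to the calculation. Behind energies and coordinates stands the neural network potential OrbMol v2. Gas-phase electronic energy is meant, counted from the isolated molecules, save where noted. On the height of the step, the calculation arrives at a barrier that comes to 22.4 kcal/mol. The blind guess of 13.0 kcal/mol for the barrier came out 9.4 kcal/mol too low. The barrier comes from a single starting conformer.

GFN2-xTB provided the Wiberg bond orders and the charges. The two changing bonds show a bond order of 0.37 for N5-C3 at the saddle and a bond order of 0.57 for C3-Br6. As for charge, the substrate has given up charge at the transition state, and the bromomethane has taken up charge at the transition state.

Now the lengths, bond by bond. The new bond shows an N5-C3 distance of 1.52 Å at the product end of the path and N5-C3 at 1.94 Å in the transition state. The forecast of 2.10 Å for N5-C3 ended up 0.16 Å too long. The breaking bond shows C3-Br6 at 1.94 Å at the reactant end of the path and C3-Br6 at 2.46 Å in the transition state. The forecast of 2.45 Å for C3-Br6 turned out 0.01 Å too short. The potential approximates ωB97M-V in def2-TZVPD.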